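`C[C:1]1=[C:9](N)O[CH:8]=[N:6]C1`

Start with the ring of four reacting atoms at the saddle point, C1, C9, C8 and N6, in this reaction: `C[C:1]1=[C:9](N)O[CH:8]=[N:6]C1>>C[C:1]12C[N:6]1[CH:8]1O[C:9]12N`. The class of this step gathers steps that start from one molecule, drawn from a public data set and recomputed at one level, in each of which, as here, a carbon-carbon bond forms, a carbon-nitrogen bond forms, a carbon-carbon double bond becomes a single bond and a carbon-nitrogen double bond becomes a single bond. The sorting looks at the changing bonds and at which of them share an atom, at nothing beyond in the molecule; the members hold up to 9 non-hydrogen atoms.

What do you have at the start? You have one six-membered ring, and you can walk it yourself: C1, C9, the ring oxygen, C8, N6, a methylene carbon, and back to C1. C1 carries a methyl group, C9 an amino group and C8 one hydrogen. Where are the double bonds? C9-C1 and C8-N6 are drawn double, and the oxygen and the methylene carbon stand between them on either side.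

Which bonds change? C9-C8 forms, and C1-N6 forms. C9-C1 drops to a single bond, and C8-N6 drops to a single bond.

What do you have at the end? The product has three rings: a four-membered ring of C1, N6, C8 and C9, a three-membered ring of C8, C9 and the oxygen, and a three-membered ring of C1, N6 and the methylene carbon. C1 and C9 each bear four non-hydrogen neighbours, C8 bears three and a hydrogen, and N6 bears three.

In this class one molecule passes through the saddle point; its barriers here are measured from the minimum at the reactant end of the path, at B3LYP-D3(BJ)/def2-SVP, gas phase, on that level's own geometries and harmonic frequencies. The energy that vibrations keep at absolute zero, the zero-point energy, differs between starting point and saddle point: that difference is added to the electronic barrier. This step's barrier: 94.8 kcal/mol in electronic energy, 92.0 kcal/mol with zero-point energy; the correction is -2.8 kcal/mol. Counted over 77 of the class's steps, the correction has a median of -1.9 kcal/mol; the middle four fifths reach from -2.8 kcal/mol to -0.5 kcal/mol; the step told here lies at the lower end of that range. Taking 1.9 kcal/mol off the electronic barrier of each of these steps gave the one with zero-point energy to within 1.4 kcal/mol in at least four cases in five: the margin to keep. Here: 92.9 kcal/mol with the median correction, 92.0 kcal/mol by the calculation: 0.9 kcal/mol apart, inside the margin.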